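You swap one group at the very middle of a chain with three double bonds: what becomes of the barrier to the hydrogen shift along that chain, and which other quantity moves with it?

Start with what all five members share. Take the phenyl member as your drawing: `c1ccc([C:11](=[CH:5]/[CH:3]=[CH2:4])/[CH:6]=[CH:2]\[CH3:9])cc1>>c1ccc([C:11](/[CH:5]=[CH:3]\[CH3:4])=[CH:6]/[CH:2]=[CH2:9])cc1`. Now walk along the chain and read off the carbons in order: C4, C3, C5, C11, C6, C2, C9. In the reactant, C9 carries three hydrogens and C4 carries two. Which bonds to hydrogen change? H9-C4 forms and H9-C9 breaks. What happens to the carbon skeleton in between? C9-C2, C6-C11 and C5-C3 each rises to a double bond, and C2-C6, C11-C5 and C3-C4 each drops to a single bond. Now cover the labels and compare the two sides. You find one and the same molecule, with the hydrogen count at the two ends exchanged.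

What differs from member to member? Only the group on C11. You have phenyl in `C=C/C=C(\C=C/C)c1ccccc1`, trifluoromethyl in `C=C/C=C(\C=C/C)C(F)(F)F`, trimethylsilyl in `C=C/C=C(\C=C/C)[Si](C)(C)C`, methyl in `C=C/C=C(C)\C=C/C` and chloro in `C=C/C=C(Cl)\C=C/C`. Where does that group sit relative to the reacting atoms? Count the bonds: three lead from C11 to C4, and three lead from C11 to C9. How can you sort the members? Look at the atom bound to C11. It is carbon in the phenyl, trifluoromethyl and methyl members, silicon in the trimethylsilyl member and chlorine in the chloro member.

So how high is the climb? Before we compare anything, a word on the convention: energies are given in electronic energy at ωB97M-V/def2-TZVP//B3LYP-D3(BJ)/def2-SVP in the gas phase, unless something else is named, and a barrier is counted from the reactant at its lowest located minimum. Set the first two members side by side, and the barrier in electronic energy above the reactant at its lowest located minimum at ωB97M-V/def2-TZVP//B3LYP-D3(BJ)/def2-SVP in the gas phase for the trifluoromethyl member, 28.7 kcal/mol, is higher than that for the phenyl member, 27.2 kcal/mol. Now put the trimethylsilyl and methyl members next to each other: the barrier in electronic energy above the reactant at its lowest located minimum at ωB97M-V/def2-TZVP//B3LYP-D3(BJ)/def2-SVP in the gas phase for the methyl member, 26.7 kcal/mol, is lower than that for the trimethylsilyl member, 29.7 kcal/mol. For the remaining member, the calculation finds a barrier of 28.0 kcal/mol in electronic energy above the reactant at its lowest located minimum at ωB97M-V/def2-TZVP//B3LYP-D3(BJ)/def2-SVP in the gas phase for the chloro member. Across all five, you are looking at a range of 3.0 kcal/mol between the lowest and the highest value of the barrier in electronic energy above the reactant at its lowest located minimum at ωB97M-V/def2-TZVP//B3LYP-D3(BJ)/def2-SVP in the gas phase in the series.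

Now take one other quantity at a time. Does the reaction energy move with these barriers? In rising order of the reaction energy in electronic energy between the separate, relaxed molecules of the two sides at ωB97M-V/def2-TZVP//B3LYP-D3(BJ)/def2-SVP in the gas phase: the chloro member, 0.0 kcal/mol, and the methyl member, 0.0 kcal/mol, and the phenyl member, 0.0 kcal/mol, and the trifluoromethyl member, 0.0 kcal/mol, and the trimethylsilyl member, 0.0 kcal/mol, about the same.

What about the saddle point itself, where H9 stands between C9 and C4? The transition state is central in all five members. The optimised structures have H9-C4 at 1.37 Å and H9-C9 at 1.37 Å at the transition state of the phenyl member, and H9-C4 at 1.38 Å and H9-C9 at 1.36 Å at the transition state of the trifluoromethyl member. Next come H9-C4 at 1.37 Å and H9-C9 at 1.38 Å at the transition state of the trimethylsilyl member, and H9-C4 at 1.38 Å and H9-C9 at 1.37 Å at the transition state of the methyl member. The remaining member has H9-C4 at 1.37 Å and H9-C9 at 1.37 Å at the transition state of the chloro member.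

How far have the bonds changed at that point? You need a measure for this, and here bond orders are Wiberg bond orders in the IAO basis, at B3LYP-D3(BJ)/def2-SVP. The two forming and breaking bonds have made 50% of their change in bond order on average at the transition state of the phenyl member, and the two forming and breaking bonds have made 49% of their change in bond order on average at the transition state of the trifluoromethyl member. Next, the two forming and breaking bonds have made 51% of their change in bond order on average at the transition state of the trimethylsilyl member, and the two forming and breaking bonds have made 50% of their change in bond order on average at the transition state of the methyl member. For the chloro group on C11, the two forming and breaking bonds have made 50% of their change in bond order on average at the transition state of the chloro member. Now return to the trifluoromethyl group and the two distances you read for it: H9-C9 and H9-C4 are about equally far along at the transition state of the trifluoromethyl member.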